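`COc1ccc([C:3](=[O:9])[SiH:2](C)C)cc1`

A: On C3 sit the carbonyl oxygen O9, a para-methoxyphenyl ring and Si2, and Si2 bears two methyl groups and a hydrogen: `COc1ccc([C:3](=[O:9])[SiH:2](C)C)cc1>>COc1ccc([C:3][O:9][SiH:2](C)C)cc1`.

B: What changes as drawn?

A: Si2-O9 forms and Si2-C3 breaks, while C3-O9 drops to a single bond. C3 ends up with two bonds, one to the ring and one to O9. As drawn, from left to right, this step is a 1,2-shift of silicon from carbon to oxygen in an acylsilane.

B: What would one expect from the structures alone?

A: The forecaster reasoned that the strong new silicon-oxygen bond would make the migration feasible. It expected the carbonyl pi bond to be largely broken at the saddle point. It also expected the ring and the oxygen to donate into the empty orbital on C3, which should lower the barrier somewhat. The forecaster judged that giving up a carbon-oxygen double bond and a silicon-carbon bond for a silicon-oxygen bond and a divalent carbon would be a net loss. The product should then lie above the reactant.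

B: What convention do the energies follow?

A: Unless something else is named, barriers are counted from the reactant at its lowest located minimum and given in electronic energy, in the gas phase, at ωB97M-V/def2-TZVP//B3LYP-D3(BJ)/def2-SVP.

B: How high is the saddle point?

A: The calculation gives a barrier that comes to 27.8 kcal/mol in electronic energy above the reactant at its lowest located minimum at ωB97M-V/def2-TZVP//B3LYP-D3(BJ)/def2-SVP in the gas phase. The blind forecast of 33.0 kcal/mol for the barrier in electronic energy above the reactant at its lowest located minimum at ωB97M-V/def2-TZVP//B3LYP-D3(BJ)/def2-SVP in the gas phase turned out 5.2 kcal/mol too high.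

B: What is zero-point energy, in a line?

A: It is the vibrational energy that a molecule keeps even in its lowest vibrational state. With that term, the step has a barrier that comes to 26.8 kcal/mol in electronic energy with zero-point energy above the reactant at its lowest located minimum at ωB97M-V/def2-TZVP//B3LYP-D3(BJ)/def2-SVP in the gas phase.

B: Enthalpy?

A: Here the step shows a barrier that comes to 26.5 kcal/mol in enthalpy above the reactant at its lowest located minimum at ωB97M-V/def2-TZVP//B3LYP-D3(BJ)/def2-SVP in the gas phase.

B: And free energy?

A: The harmonic treatment yields a barrier that comes to 27.9 kcal/mol in free energy (harmonic, 1 atm) above the reactant at its lowest located minimum at ωB97M-V/def2-TZVP//B3LYP-D3(BJ)/def2-SVP in the gas phase. The low modes after Grimme yield a barrier that comes to 27.5 kcal/mol in free energy (low modes after Grimme, 1 atm) above the reactant at its lowest located minimum at ωB97M-V/def2-TZVP//B3LYP-D3(BJ)/def2-SVP in the gas phase.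

B: Does the standard state matter?

A: Harmonically, the step has a barrier that comes to 27.9 kcal/mol in free energy (harmonic, 1 M) above the reactant at its lowest located minimum at ωB97M-V/def2-TZVP//B3LYP-D3(BJ)/def2-SVP in the gas phase. With the low modes after Grimme, it has a barrier that comes to 27.5 kcal/mol in free energy (low modes after Grimme, 1 M) above the reactant at its lowest located minimum at ωB97M-V/def2-TZVP//B3LYP-D3(BJ)/def2-SVP in the gas phase.

B: From where else can the count start?

A: The minimum at the reactant end of the path is a starting point of its own. Counted from there, the step has a barrier that comes to 27.8 kcal/mol in electronic energy above the minimum at the reactant end of the path at ωB97M-V/def2-TZVP//B3LYP-D3(BJ)/def2-SVP in the gas phase.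

B: Where does the step lead?

A: The step has a reaction energy of 30.0 kcal/mol in electronic energy between the minima at the two ends of the path at B3LYP-D3(BJ)/def2-SVP in the gas phase.

B: And with the other functional?

A: The path has a reaction energy of 23.1 kcal/mol in electronic energy between the minima at the two ends of the path at ωB97M-V/def2-TZVP//B3LYP-D3(BJ)/def2-SVP in the gas phase. The step also has a reaction energy of 23.1 kcal/mol in electronic energy between the reactant and the product, each at its lowest located minimum at ωB97M-V/def2-TZVP//B3LYP-D3(BJ)/def2-SVP in the gas phase. The blind forecast of 22.0 kcal/mol for the reaction energy in electronic energy between the reactant and the product, each at its lowest located minimum at ωB97M-V/def2-TZVP//B3LYP-D3(BJ)/def2-SVP in the gas phase turned out 1.1 kcal/mol too low, which counts as a hit.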